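What has to be made and broken in `C[CH:4]=[N+:3]=[N-:7].CCC[C:6]#[N:9]>>CCC[C:6]1=[N:9][N:7]=[N:3][C@@H:4]1C`, and how high is the barrier on the way there?

The step drawn here, read from left to right, is a 1,3-dipolar cycloaddition of a diazo compound to a nitrile.

The bonds to be made are C4-C6 and N7-N9. Each of them joins an atom of one molecule to an atom of the other. Nothing is broken outright, because every pair of atoms joined at the start stays joined. Two bonds change as drawn: C4-N3 drops to a single bond, and C6-N9 drops to a double bond. The link between N3 and N7 is drawn as a double bond on both sides of the arrow.

Now take the molecules one at a time. The diazo compound is `C[CH:4]=[N+:3]=[N-:7]`, and its reacting atoms are C4, N3 and N7 in a row. C4 carries a methyl group and one hydrogen. N3 stands in the middle, with a double bond to each neighbour and the formal positive charge. N7 is the terminal atom, with the formal negative charge and no substituent. The nitrile is `CCC[C:6]#[N:9]`, and it brings two reacting atoms. C6 carries a propyl chain, and N9 is the terminal atom, with no substituent.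

At the saddle point, C4, N3, N7, N9 and C6 form a ring of five atoms.

The product, `CCC[C:6]1=[N:9][N:7]=[N:3][C@@H:4]1C`, is new in its ring, closed through C4-C6 and N7-N9, and it bears no formal charges. C4 now holds the methyl group, its hydrogen, N3 and C6, and it is drawn as a stereocentre.

In this class two molecules meet at the saddle point; level, geometries and harmonic frequencies: B3LYP-D3(BJ)/def2-SVP, gas phase; both barriers count from the separated molecules. Vibrations keep half a quantum each even at absolute zero: the zero-point energy; its change on the way to the saddle point goes into the barrier. This reaction's barrier: 17.4 kcal/mol in electronic energy, 18.7 kcal/mol with zero-point energy; the correction is +1.3 kcal/mol. Four in five of 47 counted reactions of the class show a correction from +0.9 kcal/mol to +1.8 kcal/mol, median +1.4 kcal/mol. For a further reaction of the class: its electronic barrier plus 1.4 kcal/mol, margin 0.5 kcal/mol: enough in at least four of five counted reactions. For this reaction the sum is 18.8 kcal/mol, the computed barrier 18.7 kcal/mol: a gap of 0.1 kcal/mol, inside the margin.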